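Start with the bonds to be made and broken between the labelled atoms of `C[Si](C)(C)Oc1cc[c:1]([N:9]=[N+:6]=[N-:2])[n:3]c1>>C[Si](C)(C)Oc1cc[c:1]2[n:9][n:6][n:2][n:3]2c1`. As drawn, from left to right, this step is an azide-tetrazole ring closure. One bond has to be made, N3-N2, and the drawing marks none to break. The left-hand molecule is a pyridine with two substituents. The azide chain hangs on C1 through N9, runs on through N6, which bears a formal plus charge, and ends at N2, which bears a formal minus charge. N3 is the ring nitrogen right next to C1, and it carries no group of its own. A trimethylsilyl ether oxygen stands on the ring carbon para to C1. The right-hand molecule is a bicycle, a five-membered tetrazole fused to a six-membered ring, and it carries no formal charges. The new ring is made of C1, N9, N6, N2 and N3, and C1 and N3 are the two atoms shared by both rings. C1-N9, a single bond in the azide as drawn, gains double-bond character in the tetrazole. N6-N2 was the end link of the azide chain and is now a ring bond next to the new N3-N2 bond. By reaction energy is meant the difference between the reactant and the product, each at its lowest located minimum; electronic energies in the gas phase are used throughout; the geometries come from B3LYP-D3(BJ)/def2-SVP and stay the same at both levels. This step's reaction energy is -2.1 kcal/mol at M06-2X/def2-TZVP and -4.7 kcal/mol at ωB97M-V/def2-TZVP, a shift of -2.6 kcal/mol. Over 401 counted steps of this class, shifts run from -2.9 kcal/mol to -2.2 kcal/mol in eight cases of ten, with a median of -2.4 kcal/mol; among those counted, this step lies inside that span. On a further step of the class, the reaction energy at ωB97M-V/def2-TZVP is estimated as the one at M06-2X/def2-TZVP less 2.4 kcal/mol, with a margin of 0.5 kcal/mol, that span's farthest reach from its median; such a margin covers the move from one level to the other and says nothing of the error left at the second. Applied to this step, the rule turns -2.1 kcal/mol into -4.5 kcal/mol (less 2.4 kcal/mol), against -4.7 kcal/mol at ωB97M-V/def2-TZVP, a gap of 0.2 kcal/mol, inside the margin.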